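`C[C:8]([O:4][C@@H:6](C1CC1)[CH:9]=[CH2:3])=[CH2:1]`

What does the group on C6 do to this rearrangement when cyclopropyl is exchanged for 2-furyl?

The two reactions are `C[C:8]([O:4][C@@H:6](C1CC1)[CH:9]=[CH2:3])=[CH2:1]>>C[C:8](=[O:4])[CH2:1][CH2:3]/[CH:9]=[CH:6]\C1CC1` and `C[C:8]([O:4][C@@H:6](c1ccco1)[CH:9]=[CH2:3])=[CH2:1]>>C[C:8](=[O:4])[CH2:1][CH2:3]/[CH:9]=[CH:6]\c1ccco1`. In each of them C1-C3 forms and O4-C6 breaks. C8-O4 rises to a double bond, C6-C9 rises to a double bond, C1-C8 drops to a single bond and C9-C3 drops to a single bond. The reacting atoms form a ring of six atoms, a chair at the transition state of each member. The varied group sits on C6, itself an end of the bond that breaks. The rest of the two reactants is identical.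

The question divides into four parts. How high is each barrier? How far have the breaking bond and the forming bond come at each transition state? How evenly do the bonds change? Where does each reaction end?

Take the barrier to begin with. Barriers are counted from the reactant at its lowest located minimum; unless something else is named they are given in electronic energy, in the gas phase, at ωB97M-V/def2-TZVP//B3LYP-D3(BJ)/def2-SVP. For this pair, from the 2-furyl member to the cyclopropyl member the barrier in electronic energy above the reactant at its lowest located minimum at ωB97M-V/def2-TZVP//B3LYP-D3(BJ)/def2-SVP in the gas phase goes up by 2.2 kcal/mol, from 30.6 kcal/mol to 32.8 kcal/mol.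

Now to the two transition states. The bond orders are of Wiberg's kind, in the IAO basis, at B3LYP-D3(BJ)/def2-SVP. The group stands on C6, and the bond to look at next is O4-C6. At the transition state of the 2-furyl member, O4-C6 is further along than C1-C3, and O4-C6 is further along than C1-C3 at the transition state of the cyclopropyl member. Set side by side, the two members are about the same in the mean share of their change in bond order that the two forming and breaking bonds have made and the share of its change in bond order that O4-C6 has made, all at the transition state.

How far has the new bond C1-C3 come in each member? C1-C3 stands at 28% of its change in bond order at the transition state of the cyclopropyl member, and C1-C3 stands at 23% of its change in bond order at the transition state of the 2-furyl member.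

How evenly do the bonds change across the ring? Here the synchronicity at the transition state of the cyclopropyl member, 0.67, is larger than that at the transition state of the 2-furyl member, 0.57.

Each product carries the varied group on the new double bond C6-C9, with a ketone at C8. For the end of the step, the calculation finds that the reaction energy in electronic energy between the separate, relaxed molecules of the two sides at ωB97M-V/def2-TZVP//B3LYP-D3(BJ)/def2-SVP in the gas phase for the cyclopropyl member, -20.3 kcal/mol, is higher than that for the 2-furyl member, -24.1 kcal/mol.

The geometry optimisation has barriers of its own, and there the barrier in electronic energy above the reactant at its lowest located minimum at B3LYP-D3(BJ)/def2-SVP in the gas phase for the 2-furyl member, 21.8 kcal/mol, is lower than that for the cyclopropyl member, 26.8 kcal/mol.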